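Start with the groups around the reacting atoms. The first molecule is `COC(=O)C[N+:5](=[CH2:4])[O-:9]`. C4 is a bare methylene end, double-bonded to N5, and it carries two hydrogens and nothing else. N5 has the formal plus charge and holds O9, which has the formal minus charge, along with a methylene that leads to the methyl ester. The second molecule is `Fc1cccc([C:3]#[CH:2])c1`. C2 is the terminal alkyne carbon with its hydrogen, and C3 carries the ring with fluorine in the meta position.

C4 and O9 each need one alkyne carbon, and that allows two pairings. The substituted carbon at carbon path is `COC(=O)C[N+:5](=[CH2:4])[O-:9].Fc1cccc([C:3]#[CH:2])c1>>COC(=O)C[N:5]1[CH2:4][C:3](c2cccc(F)c2)=[CH:2][O:9]1`. Here C4-C3 forms and O9-C2 forms, so the aryl-bearing carbon ends up bonded to C4. The substituted carbon at oxygen path is `COC(=O)C[N+:5](=[CH2:4])[O-:9].Fc1cccc([C:3]#[CH:2])c1>>COC(=O)C[N:5]1[CH2:4][CH:2]=[C:3](c2cccc(F)c2)[O:9]1`. Here C4-C2 forms and O9-C3 forms, so the aryl-bearing carbon ends up bonded to O9. Each product is a five-membered ring of O9, N5, C4, C3 and C2. On both paths C4-N5 drops to a single bond, and the triple bond between C2 and C3 becomes a double bond.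

What would one expect from the structures alone? The forecaster pictured the alkyne as a conjugated molecule with a large orbital coefficient on terminal C2. It reasoned that the carbon end of the nitrone should be the better match for C2. The forecaster thought that the oxygen end would tolerate the substituted carbon C3. It argued that forming the new carbon-carbon bond at the terminal carbon would avoid building that bond next to the aryl group. The forecaster judged that the aryl ring should conjugate best with C3 when the bond from C3 to oxygen forms late. The forecaster expected that the remote ester group would change little between the two paths. The forecaster expected that the substituted carbon at oxygen path would have the lower barrier and guessed a figure for the gap.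

Unless something else is named, barriers are counted from the separated molecules and given in electronic energy, in the gas phase, at ωB97M-V/def2-TZVP//B3LYP-D3(BJ)/def2-SVP. For the ordering of the two barriers, the blind forecast that the substituted carbon at oxygen path would have the lower barrier holds: the barrier in electronic energy above the separated molecules at ωB97M-V/def2-TZVP//B3LYP-D3(BJ)/def2-SVP in the gas phase on the substituted carbon at carbon path, 10.6 kcal/mol, is higher than that on the substituted carbon at oxygen path, 9.2 kcal/mol. The blind forecast of 2.5 kcal/mol for the gap by which the substituted carbon at oxygen path would lie below the other, both barriers taken in electronic energy above the separated molecules at ωB97M-V/def2-TZVP//B3LYP-D3(BJ)/def2-SVP in the gas phase, came out 1.1 kcal/mol too large, which counts as a hit.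

In the calculation, the substituted carbon at oxygen path is favoured over the substituted carbon at carbon path, of the paths computed. The gap itself: the barrier in electronic energy above the separated molecules at ωB97M-V/def2-TZVP//B3LYP-D3(BJ)/def2-SVP in the gas phase of the substituted carbon at oxygen path lies 1.4 kcal/mol below that of the substituted carbon at carbon path.

Now the transition states, where the reacting atoms form a ring of five atoms on each path. Bond orders are Wiberg bond orders in the IAO basis and charges are IAO charges, at B3LYP-D3(BJ)/def2-SVP. The transition state is early in both paths. Take the new bonds of the substituted carbon at carbon path: C4-C3 has made 30% of its change in bond order at the transition state of the substituted carbon at carbon path, and O9-C2 has made 31% of its change in bond order. At the transition state of the substituted carbon at carbon path, O9-C2 and C4-C3 are about equally far along. The substituted carbon at oxygen path has its own pair: C4-C2 has made 34% of its change in bond order at the transition state of the substituted carbon at oxygen path, while O9-C3 has made 23% of its change in bond order.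

What about charge at these two saddle points? The charge on C4 at the transition state of the substituted carbon at carbon path, -0.19 e, and that at the transition state of the substituted carbon at oxygen path, -0.19 e, are about the same. At the nitrone oxygen, the charge on O9 at the transition state of the substituted carbon at carbon path, -0.41 e, is more positive than that at the transition state of the substituted carbon at oxygen path, -0.44 e. Turning to the alkyne carbons, the substituted carbon at carbon path has C3 with a charge of -0.10 e at the transition state of the substituted carbon at carbon path and C2 with a charge of -0.14 e. The substituted carbon at oxygen path has C3 with a charge of 0.00 e at the transition state of the substituted carbon at oxygen path and C2 with a charge of -0.25 e.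

At the product end, the reaction energy in electronic energy between the separate, relaxed molecules of the two sides at ωB97M-V/def2-TZVP//B3LYP-D3(BJ)/def2-SVP in the gas phase on the substituted carbon at carbon path, -53.9 kcal/mol, is higher than that on the substituted carbon at oxygen path, -56.1 kcal/mol. Note down one last pair of barriers: the barrier in electronic energy above the separated molecules at B3LYP-D3(BJ)/def2-SVP in the gas phase on the substituted carbon at carbon path, 4.7 kcal/mol, is higher than that on the substituted carbon at oxygen path, 2.9 kcal/mol.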